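Which bonds does this step make and change, between which labelled atoms, and which groups stand at those atoms? The reaction as drawn is `C/[N:9]=[CH:2]/[N-:4][N+:5]#[C:1]c1cc(F)cc(F)c1>>C[n:9]1[cH:2][n:4][n:5][c:1]1-c1cc(F)cc(F)c1`, with a methyl group on N9 and, on C1, a difluorophenyl group that has its fluorines on both meta positions. As drawn, from left to right, this step is a ring closure of an N-imidoyl nitrile imine to a 4H-1,2,4-triazole.

The reactant is an open chain, neutral overall, that carries two formal charges: N4 is negative and N5 is positive. Along that chain, N9 is doubly bonded to C2, C2 bears one hydrogen and a single bond to N4, N4 is singly bonded to N5, and N5 is triply bonded to C1. C1 and N9 are the two ends of this chain. The product is a five-membered ring of three nitrogens and two carbons, and it carries no formal charge. The new bond is C1-N9, which closes the ring. No bond is gone outright; the other changes are changes of order, read here from a Kekulé drawing of the product. C2-N9 drops to a single bond. N4-C2 rises to a double bond. C1-N5, triple in the reactant, is a double bond in the product.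

Each reaction energy is taken between the reactant and the product, each at its lowest located minimum; all energies are electronic energies in the gas phase; both levels are run on one set of geometries, from B3LYP-D3(BJ)/def2-SVP. This step's reaction energy reads -53.0 kcal/mol at B3LYP-D3(BJ)/def2-SVP and -51.2 kcal/mol at B3LYP-D3(BJ)/def2-TZVP; that is a shift of +1.8 kcal/mol. Within the class, over 65 counted steps, the median shift is +1.7 kcal/mol, with eight of ten between +1.0 kcal/mol and +2.2 kcal/mol; not among those counted, this step lies inside that span. Given a further step of the class, add 1.7 kcal/mol to the value at B3LYP-D3(BJ)/def2-SVP, and the result estimates that step's reaction energy at B3LYP-D3(BJ)/def2-TZVP, allowing 0.7 kcal/mol, as far as that span reaches from the median; it is the shift's spread that the margin measures: how near either level comes to the true value is another matter. This step by the rule: -53.0 kcal/mol plus 1.7 kcal/mol comes to -51.3 kcal/mol; the calculation at B3LYP-D3(BJ)/def2-TZVP has -51.2 kcal/mol; the two values lie 0.1 kcal/mol apart, inside the margin; taken over unchanged, the value at B3LYP-D3(BJ)/def2-SVP would lie 1.8 kcal/mol from the one at B3LYP-D3(BJ)/def2-TZVP. With the geometries unchanged, a better level, ωB97M-V/def2-TZVP, gives this step a reaction energy of -61.7 kcal/mol.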